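The bonds to be made and broken are read from `[BH3-:6][NH3+:5].C[CH:9]=[O:4]>>[BH2:6][NH2:5].C[CH2:9][OH:4]`: H5-O4 and H6-C9 form, H5-N5 and B6-H6 break. As drawn, from left to right, this step is a transfer of two hydrogens from an amine borane to a carbonyl group. On the left stand ammonia borane, `[BH3-:6][NH3+:5]`, and acetaldehyde, `C[CH:9]=[O:4]`; on the right stand aminoborane, `[BH2:6][NH2:5]`, and ethanol, `C[CH2:9][OH:4]`. In ammonia borane, B6 carries three hydrogens, H6 among them, and a formal negative charge, while N5 carries three hydrogens, H5 among them, and a formal positive charge. In acetaldehyde, C9 carries a methyl group and one hydrogen and is joined to O4 by a double bond. C9-O4 drops to a single bond. In ethanol, C9 carries the methyl group and two hydrogens, one of them the former H6, and O4 carries the former H5. In aminoborane, B6 and N5 each carry two hydrogens, and neither bears a formal charge. All energies are electronic energies in the gas phase; reaction energies are differences between the separate, relaxed molecules of the two sides; the two levels differ in how the energy is computed, not in the structures: the geometries are those of B3LYP-D3(BJ)/def2-SVP. This step's reaction energy reads -25.2 kcal/mol at M06-2X/def2-TZVP and -22.7 kcal/mol at ωB97M-V/def2-TZVP: the reaction energy shifts by +2.5 kcal/mol. Within the class, over 296 counted steps, the median shift is +2.3 kcal/mol, with eight of ten between +2.0 kcal/mol and +2.7 kcal/mol; this step is among those counted and lies inside that span. On a further step of the class, the estimate of the reaction energy at ωB97M-V/def2-TZVP is the value at M06-2X/def2-TZVP plus 2.3 kcal/mol, with a margin of 0.4 kcal/mol, as far as that span reaches from the median; what the margin covers is the shift's spread among the counted steps, not the error of either level. Applied to this step, the rule turns -25.2 kcal/mol into -22.9 kcal/mol (plus 2.3 kcal/mol); the calculation at ωB97M-V/def2-TZVP has -22.7 kcal/mol, 0.2 kcal/mol away, inside the margin.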